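Look at the step as drawn, `CO[C:8](=[CH2:1])[N-:4][N+:7]#[C:2]c1ccccc1Cl>>CO[C:8]1=[N:4][N:7]=[C:2](c2ccccc2Cl)[CH2:1]1`, and start with the groups on the reacting atoms. C8 carries a methoxy group and the methylene end C1, and C2 carries a phenyl ring with chlorine at its ortho position. Between them you find N4, with the formal negative charge, and N7, with the formal positive charge.

The step drawn here, read from left to right, is a 1,5-electrocyclisation of an N-vinyl nitrile imine.

What has to change? One bond forms: C2-C1, which closes the ring. The product ring has five atoms, namely C8, N4, N7, C2 and C1. C8-C1 drops to a single bond and N4-C8 rises to a double bond, while C2-N7 is drawn triple on the left and double on the right. So you have three questions to take along: how close do the two ring ends come at the saddle point, how far has each bond moved there, and how high is the climb?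

Take the distance. The optimised structure has C2-C1 measuring 2.46 Å at the transition state, and the finished ring has C2-C1 measuring 1.51 Å at the product end of the path.

For counting bond change, note that the bond orders are of Wiberg's kind, in the IAO basis and the charges are IAO charges, at B3LYP-D3(BJ)/def2-SVP. How far has the new bond come? C2-C1 stands at 25% of its change in bond order at the transition state, with C2-C1 with a bond order of 0.29. And the rest of the chain? The same structure holds N4-C8 with a bond order of 1.26 and C8-C1 with a bond order of 1.48. Towards the nitrogen end you read C2-N7 with a bond order of 2.00 and N4-N7 with a bond order of 1.35.

Where on the path are you, then? The saddle point is early, and the path runs in one stage.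

What do the two closing carbons carry? The calculation has C1 with a charge of -0.44 e at the reactant end of the path, then C1 with a charge of -0.42 e at the transition state. Its partner shows C2 with a charge of 0.06 e at the reactant end of the path, then C2 with a charge of 0.03 e at the transition state.

Now for the height, and you need the convention: unless something else is named, barriers are counted from the reactant at its lowest located minimum and given in electronic energy, in the gas phase, at PBE0-D3(BJ)/def2-SVP//B3LYP-D3(BJ)/def2-SVP. The climb to the saddle point comes out as a 16.4 kcal/mol barrier at PBE0-D3(BJ)/def2-SVP//B3LYP-D3(BJ)/def2-SVP in the gas phase, in electronic energy, above the reactant at its lowest located minimum.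

Does swapping the medium change that picture? At B3LYP-D3(BJ)/def2-SVP, in electronic energy, the SMD (solvation model based on density) continuum model of acetonitrile in place of the gas phase moves the barrier, counted from the reactant at its lowest located minimum, by 0.2 kcal/mol: the two values count as about the same.

And where does the step end? The path finishes with a -48.3 kcal/mol reaction energy at PBE0-D3(BJ)/def2-SVP//B3LYP-D3(BJ)/def2-SVP in the gas phase, in electronic energy, between the reactant and the product, each at its lowest located minimum.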